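Notes to self: start with the groups on and next to the reacting atoms, as drawn in `C[C:3](C)=[CH:4]O.C=[C:9](C)[NH:2]N>>C=[C:9](C)[C:3](C)(C)[C@H:4](O)[NH:2]N`. A class here gathers steps in which the same bonds change; in this step a carbon-carbon bond forms, a carbon-nitrogen bond forms, a carbon-nitrogen bond breaks and a carbon-carbon double bond becomes a single bond; its fellow members are steps that start from two molecules, from a public data set, recomputed here. For the class it counts which bonds change and which of them share an atom, nothing else in the molecules; no member has more than 10 non-hydrogen atoms. The enol `C[C:3](C)=[CH:4]O` carries two methyl groups on C3 and a hydroxyl group and one hydrogen on C4, and its carbon-carbon double bond runs between those two atoms. The hydrazine `C=[C:9](C)[NH:2]N` has an alkene carbon, C9, sitting on N2. C9 holds a methyl group and a doubly bonded methylene end, and it has no hydrogen of its own. N2 holds one hydrogen and the terminal amino group. Worth noting for later: the hydroxyl oxygen and the terminal nitrogen each stand one bond out from the reacting atoms, on C4 and N2.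

Now the changes, read from the labels. C9-C3 forms, joining the two molecules carbon to carbon. N2-C4 forms, and that is the carbon-nitrogen link between them. N2-C9 breaks, which takes the nitrogen off the alkene carbon. C3-C4 drops to a single bond. At the saddle point, C3, C4, N2 and C9 form a ring of four atoms.

What is new in `C=[C:9](C)[C:3](C)(C)[C@H:4](O)[NH:2]N`: C3 now has four carbon neighbours, its two methyl groups plus C4 and C9. C4 now bears the hydroxyl group, its hydrogen, C3 and N2, and it is a stereocentre with the configuration as drawn. C9 has C3 where N2 stood, and N2 has C4 where C9 stood.

Electronic energies in the gas phase, barriers from the separated molecules; both levels on geometries from B3LYP-D3(BJ)/def2-SVP. This step's barrier reads 69.7 kcal/mol at B3LYP/def2-SVP and 59.4 kcal/mol at B3LYP-D3(BJ)/def2-SVP, a move by -10.3 kcal/mol. The class's own record, 217 steps computed alike: a median move of -7.1 kcal/mol, eight of ten from -9.3 kcal/mol to -5.9 kcal/mol: this step lies under the lower end of that span. What carries over to a next step computed alike is the barrier at B3LYP/def2-SVP plus the class's median, with an allowance of 2.2 kcal/mol, as an estimate of the barrier at B3LYP-D3(BJ)/def2-SVP: the sum lay that near in eight of ten or more of the steps counted. Taken as it is, this step's barrier at B3LYP/def2-SVP misses the one at B3LYP-D3(BJ)/def2-SVP by 10.3 kcal/mol; the sum with the median, 62.6 kcal/mol, is 3.2 kcal/mol off, outside the allowance. This step is itself among the 217 steps counted.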